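`[CoH:6]<-1(<-[C-:2]#[O+])(<-[C-]#[O+])(<-[CH2:4]=[CH:3]1CN1C[C@@H]2c3ccccc3[C@H](CC1)C2)<-[P:1](C)(C)C`

Next to the cobalt Co6 sit a hydrogen, H6, and the alkene C3-C4 of an allyl side chain, which ends in a bridged tertiary amine fused to a benzene ring: `[CoH:6]<-1(<-[C-:2]#[O+])(<-[C-]#[O+])(<-[CH2:4]=[CH:3]1CN1C[C@@H]2c3ccccc3[C@H](CC1)C2)<-[P:1](C)(C)C>>[Co:6]([CH2:4][CH2:3]CN1CC[C@H]2c3c([C@H](C2)C1)cccc3)(<-[P:1](C)(C)C)(<-[C-:2]#[O+])<-[C-]#[O+]`. Arrows mark ligand atoms that lend electrons to the metal, and arrows from neighbouring carbons stand for one side-on hold. At the start Co6 bears trimethylphosphine and two carbon monoxide ligands. What happens here is an insertion of an alkene into a cobalt-hydrogen bond that gives the linear alkyl. C3-H6 forms, and Co6-H6 and Co6-C3 pass into an agostic contact. The end drawing shows a cobalt alkyl bonded through C4, with the phosphine and both carbonyl groups still on the metal, and the amine, its nitrogen bonded to three carbons, stays apart from the change at the far end of the chain. A neural network potential named OrbMol v2 supplied both geometries and energies; OrbMol v2 imitates ωB97M-V/def2-TZVPD, and a small network taught at this level on like steps corrected geometries and energies alike. The drawing leaves several matters open. Which spin state does the complex take? The complex was taken as a singlet throughout. On which side of the metal does P1 stand? On Co6, P1 starts beside H6, and at the end it still stands beside H6. How does the alkene lie against the bond from the metal to its hydrogen? The alkene starts turned across the bond from Co6 to H6 and has not fully lined up at the saddle point. Does the alkyl keep a hold on the metal through C3 and H6? Though it is not drawn, at the end H6 and C3 are still held by Co6, an agostic contact. Can the ligands sit in other arrangements? Forms with the ligands rearranged were not computed. Might another group of the molecule react instead? No other reactive group of the molecule was tried. Just this one step of the cycle was calculated. The shape comes next, beginning with the hydrogen in transit. At the top of the barrier C3-H6 is 1.63 Å, in the final form 1.17 Å, and at the top of the barrier Co6-H6 measures 1.50 Å; it is 1.47 Å in the starting form and 1.73 Å in the final form. The carbon frame follows. In the starting form Co6-C3 is 2.06 Å, at the top of the barrier 2.09 Å, in the final form 2.21 Å, and Co6-C4 is 2.04 Å at the top of the barrier and 1.95 Å in the final form. C3-C4 runs from 1.40 Å in the starting form to 1.41 Å at the top of the barrier and to 1.50 Å in the final form. The angle C4-Co6-H6 measures 86° at the top of the barrier. The phosphine and carbonyl groups complete the picture. Co6-P1 is 2.16 Å in the starting form, 2.19 Å at the top of the barrier and 2.21 Å in the final form, and Co6-C2 comes to 1.76 Å at the top of the barrier, against 1.80 Å in the starting form and 1.75 Å in the final form. The energies remain. The zero is the first minimum, in gas-phase electronic energy. The step passes over a 10.6 kcal/mol barrier. The path was followed from one initial conformer. The step ends 3.1 kcal/mol above its start, and zero-point energy is left out of the electronic energies, and a hydrogen moves in this step. Which carbon ends on cobalt was set by the drawing and not found by the calculation.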